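The reactant `C[C:4](C)([NH2:7])[C@H:1](N)[C:3]#N` carries its reacting atoms in a short chain. C4 is a quaternary carbon that bears two methyl groups and the amino nitrogen N7. Its neighbour C1 bears one hydrogen, a second amino group and the cyano carbon C3. N7 and C3 are thus separated by the two carbons C4 and C1, and with them they make up a ring of four reacting atoms at the transition state. The products are `C[C:4](C)=[CH:1]N` and `N#[C:3][NH2:7]`. To reach them, N7-C3 forms, C1-C3 breaks, C4-N7 breaks, and C4-C1 rises to a double bond. The amino group on C1 stays where it is and ends up on the new double bond.

From the structures alone, the forecaster reasoned that the lone pair of N7 would attack the cyano carbon readily. It therefore expected N7-C3 to change before C4-N7. The forecaster pictured a four-membered arrangement that would be built up by the new bond, and it thought that the cleavage of the two old bonds would take over only afterwards. The path was accordingly expected to run in two stages through one saddle point. That saddle point was expected to be central in the overall change. The forecaster argued that poor overlap in a four-centre shift should make the barrier costly, and it thought that the two methyl groups on C4 and the amino group on C1 would trim that cost only somewhat.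

Two conventions are needed for what follows. For the bonds, bond orders are Wiberg bond orders in the IAO basis and charges are IAO charges. For the energies, the level is B3LYP-D3(BJ)/def2-SVP in the gas phase and the energies are given in electronic energy, unless something else is named; a barrier is counted from the minimum at the reactant end of the path.

The place to begin is the separation of N7 from C3 at the opening of the stretch, set beside the two old bonds of the ring: 1% into the stretch of the path in which the bonds change, the electronic energy at B3LYP-D3(BJ)/def2-SVP in the gas phase stands at 24.1 kcal/mol above the minimum at the reactant end of the path; N7-C3 is 2.10 Å long (bond order 0.15), C1-C3 is 1.48 Å long (1.00), C4-N7 is 1.48 Å long (0.98).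

What is the height of the climb? The calculation gives a 67.7 kcal/mol barrier in electronic energy above the minimum at the reactant end of the path at B3LYP-D3(BJ)/def2-SVP in the gas phase. A single-point evaluation on the same geometries yields a 75.8 kcal/mol barrier in electronic energy above the minimum at the reactant end of the path at ωB97M-V/def2-TZVP//B3LYP-D3(BJ)/def2-SVP in the gas phase. On the height, the blind forecast of 48.0 kcal/mol for the barrier in electronic energy above the minimum at the reactant end of the path at B3LYP-D3(BJ)/def2-SVP in the gas phase came out 19.7 kcal/mol too low.

Where on the path does this maximum stand? The transition state comes at 51% of the stretch of the path in which the bonds change. The blind forecast that the transition state would be central holds: judged by how far the bond changes have come, the transition state is central.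

Beyond the saddle point the bond worth watching is C1-C3, which ties the cyano carbon to the carbon skeleton. On the product side, 75% into the stretch of the path in which the bonds change, the electronic energy at B3LYP-D3(BJ)/def2-SVP in the gas phase stands at 58.5 kcal/mol above the minimum at the reactant end of the path; N7-C3 is 1.41 Å long (bond order 1.04), C1-C3 is 1.85 Å long (0.44), C4-N7 is 2.40 Å long (0.09).

Do the three bonds change as one, or in sequence? Two statements are available for C1-C3. With respect to the new bond, along the path C1-C3 lags behind N7-C3. With respect to the bond from the quaternary carbon to nitrogen, along the path C1-C3 lags behind C4-N7. The midpoint of each change locates it on the path: N7-C3 reaches half of its change at 33% of the stretch of the path in which the bonds change, C4-N7 reaches half of its change at 48% of that stretch, and C1-C3 reaches half of its change at 71% of that stretch. For the remaining pair of bonds, the blind forecast that N7-C3 would change before C4-N7 along the path has the numbers leaning in its favour: they put N7-C3 ahead, though not by enough on every measure for a firm call. As regards the number of stages, the forecast that the path would run in two stages does not hold: the path has a single stage.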